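`N#CC[N:7]=[N+:5]=[N-:1].COc1ccccc1C[C:3]#[CH:4]`

Two bonds have to be made, N7-C4 and N1-C3, and as drawn none breaks: `N#CC[N:7]=[N+:5]=[N-:1].COc1ccccc1C[C:3]#[CH:4]>>COc1ccccc1C[c:3]1[n:1][n:5][n:7](CC#N)[cH:4]1`. Take nothing from that line but what it shows, and read it atom by atom. In the azide `N#CC[N:7]=[N+:5]=[N-:1]`, N1 is the terminal nitrogen of the chain of three, N5 is the central one, and N7 is the one bonded to the methylene carbon that carries the cyano group. N5 bears the formal positive charge and N1 the formal negative one. In the alkyne `[CH:4]#[C:3]Cc1ccccc1OC`, C3 and C4 are the two carbons of the triple bond: C4 bears the terminal hydrogen, and C3 bears the methylene group that links it to a benzene ring with a methoxy group on the neighbouring ring carbon. On the right, N7 is bonded to C4 and N1 to C3, and the new ring runs through C3, N1, N5, N7 and C4. The drawn product `COc1ccccc1C[c:3]1[cH:4][n:7](CC#N)[n:5][n:1]1` holds a five-membered ring. The cyano group, the methoxy group and the benzene ring stand alike on both sides. Two other bonds deserve suspicion: C4-C3, drawn triple on the left, and N5-N1, drawn double on the left, both of which stand in the new ring on the right.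

As drawn, from left to right, this step is a 1,3-dipolar cycloaddition of an azide to an alkyne.

A drawing carries no energy and no distance, so the calculation has to speak. Energies are given in electronic energy at B3LYP-D3(BJ)/def2-SVP in the gas phase and a barrier is counted from the complex of the two partners, unless something else is named. Charges are IAO charges and bond orders are Wiberg bond orders in the IAO basis. Start with the top of the climb: where does the transition state lie? The transition state is reached at 28% of the stretch of the path in which the bonds change. And what stands at N7-C4 and N1-C3 at that place? The point at 28% of the stretch of the path in which the bonds change has an electronic energy at B3LYP-D3(BJ)/def2-SVP in the gas phase of 19.1 kcal/mol above the complex of the two partners, with 2.23 Å for N7-C4 (bond order 0.26), 2.19 Å for N1-C3 (0.28).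

How high is that top? The climb comes out as a barrier of 19.1 kcal/mol in electronic energy above the complex of the two partners at B3LYP-D3(BJ)/def2-SVP in the gas phase. Beside it stands a barrier of 22.8 kcal/mol in electronic energy above the complex of the two partners at ωB97M-V/def2-TZVP//B3LYP-D3(BJ)/def2-SVP in the gas phase.

Is this transition state early or late, and by what measure? Early or late is judged here by the bond orders: on average the two forming bonds have come 21% of their way at the transition state (early under 40%, late over 60%), which makes it early; the place on the way, in per cent of the stretch, is a second measure. The path runs in one stage.

What lengths and bond orders do N7-C4 and N1-C3 have on the far side of the top? The point at 73% of the stretch of the path in which the bonds change has an electronic energy at B3LYP-D3(BJ)/def2-SVP in the gas phase of 17.5 kcal/mol below the complex of the two partners, with 1.74 Å for N7-C4 (bond order 0.88), 1.63 Å for N1-C3 (0.96). From the point at 73% of that stretch the energy has 52.6 kcal/mol yet to fall to the minimum at the product end of the path. The calculation finds a reaction energy that comes to -70.1 kcal/mol in electronic energy between the minima at the two ends of the path at B3LYP-D3(BJ)/def2-SVP in the gas phase.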